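A: On the left of `c1[c:1]([C@@H:4]2N(C(=O)[C@H]2OC(=O)C)SC)cccc1.[N:9]1(C(c2ccccc2C1=O)=O)[O:6]>>O=C(O[C@H]1[C:4](N(SC)C1=O)[c:1]1ccccc1)C.O=C1[N:9](C(=O)c2c1cccc2)[OH:6]`, C4 carries H4, the phenyl ring through C1, the ring nitrogen and the ring carbon that bears the acetoxy group. The substrate holds a four-membered ring with a carbonyl group in it, and the ring nitrogen bears a methylthio group.

B: And the partner?

A: The phthalimide oxyl has O6 on N9, and N9 is flanked by two carbonyl groups. O6 is drawn as a radical, bonded to N9 alone.

B: Which bonds change as drawn?

A: H4-O6 forms and C4-H4 breaks. On the right, C4 is a radical carbon that bears the phenyl ring, and O6 bears the former H4.

Read left to right, the step is a hydrogen atom transfer to the phthalimide N-oxyl radical.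

B: Where does H4 sit between its two partners at the transition state?

A: The saddle point has H4-O6 measuring 1.24 Å and C4-H4 at 1.30 Å in the transition structure.

B: What are the reference values for those two bonds?

A: The substrate has C4-H4 at 1.09 Å at the path's start. On the product side there is an H4-O6 distance of 0.98 Å at the product end of the path.

B: C4-C1 is drawn single on both sides. Does its length respond at all?

A: The three structures carry a C4-C1 distance of 1.51 Å at the path's reactant end, a C4-C1 distance of 1.47 Å at the saddle point and a C4-C1 distance of 1.40 Å at the end of the path.

B: N9-O6 is also drawn single on both sides. What happens to that one, next to the oxygen that receives H4?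

A: In the calculation, that bond shows an N9-O6 separation of 1.25 Å at the reactant end of the path, an N9-O6 distance of 1.32 Å in the transition structure and an N9-O6 distance of 1.36 Å at the product end of the path.

B: Now the energies. How high is the barrier, and where does the step finish?

A: Here the zero is the two partners' complex, with gas-phase free energy (low modes after Grimme, 298 K, 1 atm). OrbMol v2 (a neural network potential) provided both geometries and energies. The potential stands in for ωB97M-V/def2-TZVPD. A small network taught on similar steps at the potential's target DFT level corrected each electronic energy. This step has a 16.3 kcal/mol barrier. One conformer and arrangement of the partners was followed, and a lower one is not ruled out.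

B: And the balance of the step as a whole?

A: The calculation arrives at a 1.0 kcal/mol reaction energy, between the two end minima, where the products remain together as one complex. A hydrogen bond that is not drawn joins the former H4 to an ester oxygen at the end. The thermal terms stem from the uncorrected potential.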